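`CO[C@@H:9]1[C:5](=O)[CH:1]=[C:2]1c1ccc(Br)cc1`

Notes to self, reading the drawing. C9 carries the methoxy group and one hydrogen, and it is the stereogenic centre of the reactant. C5 is the ketone carbon, bonded directly to C9. C2 carries the para-bromophenyl group and is also bonded to C9. C1 carries one hydrogen and sits between C5 and C2. So going round the ring: C1, C2, C9, C5, back to C1. The double bond in the ring joins C1 and C2. The ketone carbonyl therefore has the methoxy-bearing carbon on one side and the alkene hydrogen-bearing carbon on the other, and the aryl group sits on the alkene carbon next to the methoxy-bearing one.

The whole reactant is `CO[C@@H]1C(=O)C=C1c1ccc(Br)cc1`, and its ring holds four carbons and no other atom.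

One molecule goes in, one comes out, and nothing is added or lost: `CO[C@@H:9]1[C:5](=O)[CH:1]=[C:2]1c1ccc(Br)cc1>>CO/[CH:9]=[C:2](\c1ccc(Br)cc1)[CH:1]=[C:5]=O`. C5-C9 breaks and the ring opens. In the same step C5-C1 rises to a double bond, C2-C9 rises to a double bond, and C1-C2 drops to a single bond.

The product is the open chain `CO/[CH:9]=[C:2](/[CH:1]=[C:5]=O)c1ccc(Br)cc1`. At one end, C5 is now doubly bonded to its oxygen and to C1, which makes a ketene unit out of the old ketone carbon. C1 still has its hydrogen and links that unit to C2. C2 still bears the para-bromophenyl group, with the aryl ring and its bromine untouched. At the other end of the chain, C9 still has the methoxy group and its hydrogen, but it is now an alkene carbon, and the stereogenic centre is gone. As drawn, the methoxy group and the aryl group stand cis across the new alkene.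

For this reaction's class there is a card, counted over 45 reactions that we computed ourselves; as drawn, each is an electrocyclic ring opening of a cyclobutenone to a vinylketene, and each has a path that joins its two ends; all of them are computed here along the path that forms the new stereogenic double bond in the (Z) form, start from a cyclobutenone with a group at position 4, and have an aryl or hetaryl group as their varied group. The level is ωB97M-V/def2-TZVP//B3LYP-D3(BJ)/def2-SVP in the gas phase, the energies are electronic, and a barrier counts from the minimum at the reactant end of the path. The card's median barrier is 26.0 kcal/mol, and eight of ten of its barriers lie between 21.7 kcal/mol and 32.7 kcal/mol. Tried on its own members, each left out in turn, the median of the others misses the calculated barrier by 3.2 kcal/mol on the mean; 42% of these estimates lie within two kcal/mol. Made without this reaction, the estimate is 26.0 kcal/mol. Calculated, the barrier is 25.6 kcal/mol. This barrier lies inside the span in which eight of ten of the card's barriers lie. The estimate came out 0.4 kcal/mol too high, a miss smaller than the card's mean error of 3.2 kcal/mol. At the saddle point, for C5-C9 the card's middle eight tenths run from 2.09 Å to 2.17 Å, the card's estimate is 2.13 Å, the calculated length 2.09 Å. The saddle point is central, judged by how far the bond changes have come.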